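How much energy does this step cost? I start from the drawing: `C[C:6](=[CH2:4])[C:8](C1CCCC1)=[N+:9]=[N-:3]>>C[C:6]1=[C:8](C2CCCC2)[N:9]=[N:3][CH2:4]1`. As drawn, from left to right, this step is a 1,5-electrocyclisation of a vinyldiazo compound to a 3H-pyrazole.

I read the left side. C6 carries a methyl group, is double-bonded to the methylene end C4, and is bonded to C8. C8 carries the cyclopentyl ring. From C8 the diazo unit runs through N9 to the terminal N3. On the right, C4 is bonded to N3, so a ring closes. The product ring has five atoms.

Now my bookkeeping. One new bond is drawn, C4-N3. No bond breaks. C4-C6 drops to a single bond. C6-C8 rises to a double bond. C8-N9 drops to a single bond. Neither substituent sits on C4 or N3; the methyl group and the cyclopentyl ring stand on the two inner carbons.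

That leaves me with open questions. How far apart are C4 and N3 at the saddle point? How far has the new bond come? Do the other bonds keep pace with it? I settle these in turn. Bond orders are Wiberg bond orders in the IAO basis and charges are IAO charges.

The saddle point has a C4-N3 distance of 2.22 Å at the transition state, against a C4-N3 distance of 1.47 Å at the product end of the path. I turn to the electrons of that contact and find a C4-N3 bond order of 0.43 at the transition state. C4-N3 has made 38% of its change in bond order. Along the carbon chain I read a C4-C6 bond order of 1.43 and a C6-C8 bond order of 1.37. Along the diazo unit I read a C8-N9 bond order of 1.22 and an N9-N3 bond order of 2.10.

Does charge move at either end of the new bond? The methylene end has -0.35 e on C4 at the reactant end of the path and -0.35 e on C4 at the transition state. The terminal nitrogen has -0.14 e on N3 at the reactant end of the path and -0.10 e on N3 at the transition state.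

Where on the path does this saddle point lie? This is an early transition state. Is there a stopping place on the way to the ring? The path runs in one stage.

Now I return to my opening question. What follows is electronic energy at B3LYP-D3(BJ)/def2-SVP in the gas phase, with each barrier counted from the minimum at the reactant end of the path, wherever nothing else is named. The climb to the ring closure comes out as a barrier that comes to 22.8 kcal/mol in electronic energy above the minimum at the reactant end of the path at B3LYP-D3(BJ)/def2-SVP in the gas phase. Where does the step end? The ring closes with a reaction energy that comes to -12.2 kcal/mol in electronic energy between the minima at the two ends of the path at B3LYP-D3(BJ)/def2-SVP in the gas phase.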